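`C/[N+:9]([O-:8])=[CH:6]/c1ccc(F)cc1.[CH:4]#[CH:3]>>C[N:9]1[O:8][CH:3]=[CH:4][C@H:6]1c1ccc(F)cc1`

`C/[CH:6]=[N+:9](/C)[O-:8].[CH:4]#[CH:3]>>C[C@@H:6]1[N:9](C)[O:8][CH:3]=[CH:4]1`

As drawn, from left to right, either reaction is a 1,3-dipolar cycloaddition of a nitrone to an alkyne.

One change separates the two nitrones: the group on C6. In the 4-fluorophenyl member, C6 carries a 4-fluorophenyl ring; in the methyl member, it carries a methyl group. The rest of the drawing is shared. Each nitrone has C6, with one hydrogen, double-bonded to N9. N9 also carries a methyl group and O8, with a formal plus charge on N9 and a formal minus charge on O8. Don't mix up the two methyls: the one on N9 is in both members, and only the one on C6 names a member. The partner in both is ethyne: C3 and C4 joined by a triple bond, one hydrogen on each. Two bonds form in each member: C6-C4 and O8-C3. No bond breaks outright. C6-N9 drops to a single bond, and C4-C3 goes from triple to double. The changed group sits directly on C6, an atom that gains a bond. In the 4-fluorophenyl ring, the fluorine stands para to the bond to C6. Both products are neutral five-membered rings running N9, O8, C3, C4, C6, with the methyl group on N9 and the member's group on C6, now a stereocentre.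

Every barrier below is computed at B3LYP-D3(BJ)/def2-SVP in the gas phase; both members' barriers are counted from the separated molecules; both kinds of energy are computed on one set of geometries, optimised at B3LYP-D3(BJ)/def2-SVP, with the harmonic frequencies from there; gaps of 1.0 kcal/mol or less are left uncalled; a free energy here means 298.15 K and an ideal gas at 1 atm for every molecule; the free energy, unlike the electronic energy, counts that two separate molecules give up free motion to reach one saddle point.

In electronic energy, the 4-fluorophenyl member has a barrier of 11.8 kcal/mol and the methyl member one of 9.6 kcal/mol: the methyl member has the lower barrier, by 2.2 kcal/mol.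

In free energy the barrier is 23.2 kcal/mol for the 4-fluorophenyl member and 21.6 kcal/mol for the methyl member; between the two lies a gap of 1.6 kcal/mol, the methyl member being the lower.

With the change of the kind of energy the 4-fluorophenyl member's barrier moves by +11.4 kcal/mol and the methyl member's by +12.0 kcal/mol; the methyl member's barrier less the 4-fluorophenyl member's makes a gap of -2.2 kcal/mol before the change and of -1.6 kcal/mol after, a move of 0.6 kcal/mol.

With 264 pairs of 272 reactions of this class counted, the sizes of the moves have these medians: 13.4 kcal/mol for a barrier, 0.5 kcal/mol for a gap; for eight of ten gaps the move is 0.9 kcal/mol or less; the order that is called in electronic energy, in 181 pairs, stands in free energy in 162, is turned round in none and is too close to call in 19; this pair is among those counted.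

Should a further pair of this class come up, the gap in electronic energy carries over to free energy as it is, within 0.9 kcal/mol in eight cases of ten; against a gap's 0.5 kcal/mol, a barrier's own median move is 13.4 kcal/mol: twice as much or more; how true the harmonic treatment is lies outside these numbers.

Worked on this pair: a move of 0.6 kcal/mol, within the allowance of 0.9 kcal/mol; the order of the two holds, with the methyl member the lower in electronic energy as in free energy.

How often such an estimate holds was counted on some computed cases of the class; for further cases it may hold less often.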